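`C[BH-:2](C)[N+:4](C1OCCO1)=[C:1](C)C`

What does replacing the difluoromethyl group on N4 by a 1,3-dioxolan-2-yl group do to the transfer of H2 from boron to carbon?

Both reactions have the same core. B2 carries two methyl groups and H2 and is bonded to N4, N4 is doubly bonded to C1, and C1 carries two methyl groups; B2 bears the negative formal charge and N4 the positive one. The step is drawn here for the 1,3-dioxolan-2-yl member, `C[BH-:2](C)[N+:4](C1OCCO1)=[C:1](C)C>>C[B:2](C)[N:4](C1OCCO1)[CH:1](C)C`, and the difluoromethyl member, `C[BH-:2](C)[N+:4](C(F)F)=[C:1](C)C>>C[B:2](C)[N:4](C(F)F)[CH:1](C)C`, differs in the group on N4 alone. In both, B2-H2 breaks, H2-C1 forms and C1-N4 drops to a single bond.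

The 1,3-dioxolan-2-yl group is a five-membered ring with two oxygens, attached through the carbon between them; the difluoromethyl group is one carbon with two fluorines and a hydrogen. Either group stands on N4, an atom bonded to both ends of the transfer, next to the atom that gives up H2 and the atom that takes it up.

Two questions are open. How high is the barrier in each member, and what does the transition state of each look like, bond by bond?

Unless something else is named, an energy here is an electronic energy at ωB97M-V/def2-TZVP on geometries from B3LYP-D3(BJ)/def2-SVP in the gas phase and a barrier is counted from the reactant at its lowest located minimum. With the two groups exchanged, from the difluoromethyl member to the 1,3-dioxolan-2-yl member the barrier in electronic energy above the reactant at its lowest located minimum at ωB97M-V/def2-TZVP//B3LYP-D3(BJ)/def2-SVP in the gas phase goes down by 3.0 kcal/mol, from 21.4 kcal/mol to 18.4 kcal/mol.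

Now the transition states, with the forming H2-C1 bond on the carbon next to the group, then B2-H2 on the boron next to it. The bond orders are of Wiberg's kind, in the IAO basis, at B3LYP-D3(BJ)/def2-SVP. How long is each bond at the saddle point, and how far has each come? In the calculation, the transition state is early in both members. Bond by bond, the two members are about the same in the H2-C1 distance, the B2-H2 distance, the mean share of their change in bond order that the two forming and breaking bonds have made and the synchronicity, all at the transition state.

The end of the step comes next: where does each product lie relative to its reactant? For the two reactions, the reaction energy in electronic energy between the reactant and the product, each at its lowest located minimum at ωB97M-V/def2-TZVP//B3LYP-D3(BJ)/def2-SVP in the gas phase for the difluoromethyl member, -36.4 kcal/mol, and that for the 1,3-dioxolan-2-yl member, -35.6 kcal/mol, are about the same.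

The barriers can also be read at the level of the geometries themselves, and one comparison is left to see. The barrier in electronic energy above the reactant at its lowest located minimum at B3LYP-D3(BJ)/def2-SVP in the gas phase for the 1,3-dioxolan-2-yl member, 18.9 kcal/mol, is lower than that for the difluoromethyl member, 20.7 kcal/mol.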